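Look at `CN(C)C(=O)[C:4]#[C:3][CH2:8][O:6][CH:7]=[CH2:9]` before anything else, and ask what sits around the reacting atoms. C4 is one end of a triple bond and carries the carbonyl carbon of a dimethylamide group. C3, the other alkyne carbon, is joined to the methylene C8, and C8 hangs on the ether oxygen O6. Beyond O6 comes a vinyl group, C7 and then the terminal methylene C9. Count round: C4, C3, C8, O6, C7, C9. The reacting atoms form a ring of six atoms at the transition state.

What has to happen? C9-C4 forms and O6-C8 breaks. C7-O6 rises to a double bond, and so does C8-C3. C9-C7 drops to a single bond, and C3-C4 goes from triple to double. You end at `CN(C)C(=O)[C:4]([CH2:9][CH:7]=[O:6])=[C:3]=[CH2:8]`, an allene with an aldehyde side chain on C4, the amide still attached there.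

How high would you put the climb from the structures alone? The forecaster reasoned that the cost comes from stretching a strong carbon-oxygen single bond and disturbing an alkyne pi bond while the new bonds are still weak. Mistaking C4 for the electrophilic end of the triple bond, which in this conjugated amide is the far carbon C3, it reasoned that the amide pulls electron density from the alkyne, so that C4 should accept the vinyl terminus more readily. The barrier was therefore expected to lie somewhat under that of the unsubstituted case. For the reaction energy, the forecaster argued that the new carbonyl double bond and the new carbon-carbon single bond should pay well, but that the cumulated double bonds would take back part of the gain.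

Now a convention for the energies: the level is ωB97M-V/def2-TZVP//B3LYP-D3(BJ)/def2-SVP in the gas phase and the energies are given in electronic energy, unless something else is named; a barrier is counted from the reactant at its lowest located minimum. On the climb, the blind forecast of 29.0 kcal/mol for the barrier in electronic energy above the reactant at its lowest located minimum at ωB97M-V/def2-TZVP//B3LYP-D3(BJ)/def2-SVP in the gas phase lies 4.6 kcal/mol under the calculated value. The energy released is the other matter: the blind forecast of -14.0 kcal/mol for the reaction energy in electronic energy between the separate, relaxed molecules of the two sides at ωB97M-V/def2-TZVP//B3LYP-D3(BJ)/def2-SVP in the gas phase lies 10.4 kcal/mol over the calculated value.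

Which number is the barrier, then? Take the starting point. Counted along the path itself, you get a barrier in electronic energy above the minimum at the reactant end of the path at ωB97M-V/def2-TZVP//B3LYP-D3(BJ)/def2-SVP in the gas phase that comes to 32.5 kcal/mol. Next the level: on the geometries optimised at B3LYP-D3(BJ)/def2-SVP, the saddle point's and those of the minima on both sides, the barrier in electronic energy above the reactant at its lowest located minimum in the gas phase comes to 29.0 kcal/mol at B3LYP-D3(BJ)/def2-SVP, 35.2 kcal/mol at ωB97X-D/def2-SVP, 34.3 kcal/mol at ωB97X-D/def2-TZVP and 33.6 kcal/mol at ωB97M-V/def2-TZVP. Finally the surroundings. For acetonitrile, going from the gas phase to the SMD (solvation model based on density) continuum model of acetonitrile at B3LYP-D3(BJ)/def2-SVP, in electronic energy, moves the barrier, counted from the reactant at its lowest located minimum, by 0.5 kcal/mol, which counts as about the same. For toluene, going from the gas phase to the SMD (solvation model based on density) continuum model of toluene at B3LYP-D3(BJ)/def2-SVP, in electronic energy, moves the barrier, counted from the reactant at its lowest located minimum, by 0.2 kcal/mol, which counts as about the same.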